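Look at what is drawn before anything else. Difluorocarbene, `F[C]F`, adds to an internal alkyne, and the (methoxycarbonyl)methyl member is drawn as `F[C:1][F:3].CC[C:7]#[C:4]CC(=O)OC>>CC[C:7]1=[C:4](CC(=O)OC)[C:1]1(F)[F:3]`. The alkyne there is `CC[C:7]#[C:4]CC(=O)OC`. The cyclobutyl member uses `CC[C:7]#[C:4]C1CCC1` and ends as `CC[C:7]1=[C:4](C2CCC2)[C:1]1(F)[F:3]`. C7 carries an ethyl group in both alkynes. C4 carries the group that varies. In one member that group is a methylene on C4 with the ester carbon attached to the methylene. In the other it is a four-membered ring joined to C4 through one ring carbon. So the change stands right on a reacting atom. Two bonds form, C1-C7 and C1-C4. C7-C4 is drawn triple in the alkyne and double in the product. The product is drawn with a three-membered ring.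

What would a chemist make of the two groups from the drawing alone? The forecaster reasoned that a strongly electrophilic carbene would respond mainly to how electron-rich the triple bond was. It reasoned that the cyclobutyl ring would donate a little electron density and leave the triple bond well matched to the carbene. The forecaster expected the ester to pull electron density away from the triple bond through the methylene. It also thought that the carbonyl oxygen might weakly hold the carbene in the starting complex and that this would raise the apparent barrier. The forecaster concluded that the cyclobutyl member would have the lower barrier, and it guessed a figure for the gap.

Unless the sentence names something else, read every energy as electronic energy at ωB97M-V/def2-TZVP on geometries from B3LYP-D3(BJ)/def2-SVP in the gas phase and every barrier as measured from the complex of the two partners. On the direction, the blind forecast that the cyclobutyl member would have the lower barrier holds: the barrier in electronic energy above the complex of the two partners at ωB97M-V/def2-TZVP//B3LYP-D3(BJ)/def2-SVP in the gas phase for the cyclobutyl member, 9.9 kcal/mol, is lower than that for the (methoxycarbonyl)methyl member, 11.0 kcal/mol. The blind forecast of 2.0 kcal/mol for the gap by which the cyclobutyl member would lie below the other, both barriers taken in electronic energy above the complex of the two partners at ωB97M-V/def2-TZVP//B3LYP-D3(BJ)/def2-SVP in the gas phase, came out 0.9 kcal/mol too large, which counts as a hit. Going from the ester arm to the ring on C4, the barrier in electronic energy above the complex of the two partners at ωB97M-V/def2-TZVP//B3LYP-D3(BJ)/def2-SVP in the gas phase of the cyclobutyl member lies 1.1 kcal/mol below that of the (methoxycarbonyl)methyl member.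

Now the transition states. By bond order is meant the Wiberg bond order in the IAO basis, by charge the IAO charge, at B3LYP-D3(BJ)/def2-SVP. The group that was changed sits on C4. The questions are how far C1-C4 has come, then C1-C7, then what charge sits on C1, C7 and C4. The two members are about the same in the share of its change in bond order that C1-C7 has made, the share of its change in bond order that C1-C4 has made, the charge on C1, the charge on C7 and the charge on C4, all at the transition state. Along the path, the transition state is early in both members.

At the end of the step stands the closed ring, and the reaction energy in electronic energy between the minima at the two ends of the path at ωB97M-V/def2-TZVP//B3LYP-D3(BJ)/def2-SVP in the gas phase for the cyclobutyl member, -47.6 kcal/mol, is higher than that for the (methoxycarbonyl)methyl member, -49.3 kcal/mol.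

The method behind the geometries gives energies of its own. For the ester arm it comes to a barrier for the (methoxycarbonyl)methyl member of 6.9 kcal/mol in electronic energy above the complex of the two partners at B3LYP-D3(BJ)/def2-SVP in the gas phase. Beside that stands a barrier for the cyclobutyl member of 5.6 kcal/mol in electronic energy above the complex of the two partners at B3LYP-D3(BJ)/def2-SVP in the gas phase.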